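What does a nitro group in place of a methyl group on the alkene do to the barrier of this ring closure, and to the two new bonds at its transition state? The nitro member runs as `CC(=O)/[CH:5]=[N+:1](/C)[CH2-:9].O=[N+]([O-])[CH:6]=[CH2:8]>>CC(=O)[C@@H:5]1[N:1](C)[CH2:9][C@@H:6]([N+](=O)[O-])[CH2:8]1`, and the methyl member runs as `C/[N+:1]([CH2-:9])=[CH:5]/[C:7](C)=O.C[CH:6]=[CH2:8]>>C[N:1]1[CH2:9][C@@H:6](C)[CH2:8][C@@H:5]1[C:7](C)=O`. Both reactions start from the same partner, `[CH2-:9]/[N+:1](C)=[CH:5]\[C:7](C)=O`. In that drawing N1 carries the positive formal charge, C9 the negative one, a double bond joins N1 to C5, and C5 bears the acetyl group. The alkene is `[CH2:8]=[CH:6][N+](=O)[O-]` in the nitro member and `[CH2:8]=[CH:6]C` in the methyl member, and the two differ only in the group on C6. Two bonds form, C5-C8 and C9-C6. The product of each reaction holds a five-membered ring with one nitrogen. The varied group sits directly on C6, an atom that gains a bond, while C8 carries hydrogens alone.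

What does this change do to the barrier? Does the new bond at C6 respond at the transition state, does the one at C8, or do both? And where does each reaction end?

Throughout, energies are given in electronic energy at ωB97M-V/def2-TZVP//B3LYP-D3(BJ)/def2-SVP in the gas phase and a barrier is counted from the separated molecules, unless something else is named. In the calculation, going from the methyl member to the nitro member lowers the barrier in electronic energy above the separated molecules at ωB97M-V/def2-TZVP//B3LYP-D3(BJ)/def2-SVP in the gas phase by 12.4 kcal/mol, from 7.4 kcal/mol to -5.0 kcal/mol.

Now the transition states. That of the nitro member is endo, and that of the methyl member is endo, each with the acetyl carbonyl group s-cis to the reacting N1-C5 double bond. For how far each bond has come, the bond orders are of Wiberg's kind, in the IAO basis, at B3LYP-D3(BJ)/def2-SVP. The optimised structures show that the transition state is early in both members.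

C6 carries the varied group, and the bond to ask about next is C9-C6. How far has it come in each member? Here the share of its change in bond order that C9-C6 has made at the transition state of the methyl member, 36%, is larger than that at the transition state of the nitro member, 20%. The other new bond joins C5 to C8, at the alkene carbon that bears no group. For this bond, the share of its change in bond order that C5-C8 has made at the transition state of the nitro member, 31%, is larger than that at the transition state of the methyl member, 24%. As for the two forming bonds taken as a pair, the two members are about the same in the mean share of their change in bond order that the two forming bonds have made and the synchronicity, all at the transition state.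

Both reactions end in the ring drawn above, and for that end point the reaction energy in electronic energy between the separate, relaxed molecules of the two sides at ωB97M-V/def2-TZVP//B3LYP-D3(BJ)/def2-SVP in the gas phase for the nitro member, -58.9 kcal/mol, is lower than that for the methyl member, -56.8 kcal/mol. For a reader who wants to see how far the barriers hang on the method, the barrier in electronic energy above the separated molecules at B3LYP-D3(BJ)/def2-SVP in the gas phase for the nitro member, -9.5 kcal/mol, is lower than that for the methyl member, 3.5 kcal/mol.

Does the share of its change that C9-C6 has made go along with the barrier in this pair?

In this pair the lower barrier in electronic energy above the separated molecules at ωB97M-V/def2-TZVP//B3LYP-D3(BJ)/def2-SVP in the gas phase goes with the smaller share of its change in bond order that C9-C6 has made at the transition state.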